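`[H]/N=[C:1]1\[O:5][CH2:4][O:6][CH2:7]1`

Bonds first. C1-H7 forms; C7-H7 breaks, O6-C4 breaks and C1-O5 breaks. That is one new bond and three that go. Alongside, C7-O6 rises to a double bond and C4-O5 rises to a double bond, as the drawn products show.

The starting material is `[H]/N=[C:1]1\[O:5][CH2:4][O:6][CH2:7]1`, a five-membered ring that holds two oxygens, with an imine nitrogen attached outside the ring at C1. In the ring, C1 is joined to O5, O5 to C4, C4 to O6, O6 to C7, and C7 back to C1. C7 carries H7. Take out the O5-C4 unit by cutting on both sides of it and what leaves is `[O:5]=[CH2:4]`. What stays is the C1-C7 piece, still joined, and H7 moves from C7 to its neighbour C1, giving `[H]/N=[CH:1]/[CH:7]=[O:6]`. So one ring opens into two fragments, and a hydrogen changes carbon in the same step.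

At the saddle point the reacting atoms form a ring of six atoms: C1, O5, C4, O6, C7 and H7.

Note to self on method. All structures here, the saddle point and the minima on both sides, were optimised at B3LYP-D3(BJ)/def2-SVP; each other level is a single point on those structures.

Questions to carry forward. How high is the barrier for a step that cuts three bonds and makes one? How far does the number depend on the level that is named beside it? Which way does each of the other levels shift it?

Convention before any energy: barriers are counted from the minimum at the reactant end of the path; unless something else is named they are given in electronic energy, in the gas phase, at B3LYP-D3(BJ)/def2-SVP.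

For the barriers, going through the levels by name, keeping the structures of the saddle point and of the minima on both sides as B3LYP-D3(BJ)/def2-SVP gave them, the barrier in electronic energy above the minimum at the reactant end of the path in the gas phase is 82.3 kcal/mol at B3LYP-D3(BJ)/def2-SVP, 82.3 kcal/mol at B3LYP/def2-SVP, 86.3 kcal/mol at M06-2X/def2-TZVP and 84.3 kcal/mol at ωB97M-V/def2-TZVP.

The energy between the two ends comes next, kept apart from the barriers. The geometry's own level has a reaction energy in electronic energy between the minima at the two ends of the path at B3LYP-D3(BJ)/def2-SVP in the gas phase that comes to 24.6 kcal/mol. Next in line there is a reaction energy in electronic energy between the minima at the two ends of the path at B3LYP/def2-SVP//B3LYP-D3(BJ)/def2-SVP in the gas phase that comes to 23.7 kcal/mol. Then comes a reaction energy in electronic energy between the minima at the two ends of the path at M06-2X/def2-TZVP//B3LYP-D3(BJ)/def2-SVP in the gas phase that comes to 30.3 kcal/mol. The remaining level has a reaction energy in electronic energy between the minima at the two ends of the path at ωB97M-V/def2-TZVP//B3LYP-D3(BJ)/def2-SVP in the gas phase that comes to 27.4 kcal/mol.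

Now the shifts of the barrier, same order of levels. Set against B3LYP-D3(BJ)/def2-SVP, B3LYP/def2-SVP//B3LYP-D3(BJ)/def2-SVP moves the barrier, counted from the minimum at the reactant end of the path, by 0.0 kcal/mol, which counts as about the same, both in electronic energy in the gas phase. Set against B3LYP-D3(BJ)/def2-SVP, M06-2X/def2-TZVP//B3LYP-D3(BJ)/def2-SVP raises the barrier, counted from the minimum at the reactant end of the path, by 4.0 kcal/mol, both in electronic energy in the gas phase. Set against B3LYP-D3(BJ)/def2-SVP, ωB97M-V/def2-TZVP//B3LYP-D3(BJ)/def2-SVP raises the barrier, counted from the minimum at the reactant end of the path, by 2.0 kcal/mol, both in electronic energy in the gas phase.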